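The forecaster had the drawn structures and the bonds that change in front of it, and no number of the calculation. The step it looked at is `[CH:9]#[N+:3][CH2-:4].FC(F)(F)[C:8]1=[CH:5]CCCC1>>FC(F)(F)[C@:8]12CCCC[C@H:5]1[CH2:4][N:3]=[CH:9]2`. The step drawn here, read from left to right, is a 1,3-dipolar cycloaddition of a nitrile ylide to an alkene. Partner A is `[CH:9]#[N+:3][CH2-:4]`, which bears N3, C4 and C9, and partner B is `FC(F)(F)[C:8]1=[CH:5]CCCC1`, which bears C5 and C8. Partner B carries the trifluoromethyl group on C8, and C5 bears a hydrogen. Two bonds form, C9-C8 and C4-C5, while C8-C5 drops to a single bond and N3-C9 drops from a triple to a double bond. The product holds a five-membered ring fused to a six-membered ring.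

What should the two forming bonds look like at the transition state? The forecaster reasoned that partner A should be a strongly nucleophilic dipole with its highest occupied orbital concentrated on C4, a placement that is probably mistaken, as in a simple nitrile ylide that orbital is usually largest on the nitrile carbon, here C9. It reasoned that the trifluoromethyl group should polarize the alkene and put the larger coefficient of its lowest unoccupied orbital on C5. C9 was thought, on that probably mistaken premise about partner A, to be the weaker nucleophilic end, and C8 was expected to be shielded by its substituents. The forecaster concluded that C4-C5 would be the short contact and that C9-C8 would be clearly stretched.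

Where should the transition state lie on the path? The forecaster argued that a very reactive dipole and a strongly exergonic step would make it early.

How high should the barrier be? The forecaster judged that a fast dipole would be offset by a mildly activated trisubstituted alkene. It reasoned that the loss of entropy on joining two molecules would push the free-energy barrier above a purely electronic estimate.

The optimised saddle point comes next, and it has a single imaginary frequency of 411i cm-1. Its geometry has a C9-C8 distance of 2.36 Å at the transition state. The forecast of 2.60 Å for C9-C8 proved 0.24 Å too long.

For the other forming bond, the structure has a C4-C5 distance of 2.45 Å. The forecast of 2.20 Å for C4-C5 proved 0.25 Å too short. In the closed ring the product has a C9-C8 distance of 1.53 Å at the product end of the path and a C4-C5 distance of 1.55 Å.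

How far have the bonds come at this point? Charges are IAO charges and bond orders are Wiberg bond orders in the IAO basis, at B3LYP-D3(BJ)/def2-SVP. The two forming bonds stand at a C9-C8 bond order of 0.24 at the transition state and a C4-C5 bond order of 0.26. Beside them are a C8-C5 bond order of 1.58 and an N3-C4 bond order of 1.45. C9-C8 has made 25% of its change in bond order, and C4-C5 has made 27% of its change in bond order. On average the two forming bonds stand at 26% of their change in bond order. The blind forecast that the transition state would be early holds: the saddle point is early.

Which way does charge move on the way there? Partner A has given up 0.12 e of charge at the transition state, and partner B has taken up 0.12 e of charge at the transition state. Which orbital pair is the closer one? The gap from the HOMO of partner A to the LUMO of partner B at B3LYP-D3(BJ)/def2-SVP, 5.5 eV, is smaller than the gap from the HOMO of partner B to the LUMO of partner A at B3LYP-D3(BJ)/def2-SVP, 6.9 eV.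

What remains is the height of the step. The level is ωB97M-V/def2-TZVP//B3LYP-D3(BJ)/def2-SVP in the gas phase, the energies are given in free energy (low modes after Grimme, 1 M) and a barrier is counted from the separated molecules, unless something else is named. On the cost of distorting the partners, the electronic distortion energy of partner B at B3LYP-D3(BJ)/def2-SVP in the gas phase, 7.9 kcal/mol, is smaller than that of partner A, 12.5 kcal/mol. Against this stands an electronic interaction energy of -14.9 kcal/mol between the two distorted partners at the transition state at B3LYP-D3(BJ)/def2-SVP in the gas phase. The step as a whole carries a -55.5 kcal/mol reaction energy at ωB97M-V/def2-TZVP//B3LYP-D3(BJ)/def2-SVP in the gas phase, in free energy (low modes after Grimme, 1 M), between the separate, relaxed molecules of the two sides. Last comes the climb itself. One set of structures, the saddle point and the minima on both sides as optimised at B3LYP-D3(BJ)/def2-SVP, gives a barrier in free energy (low modes after Grimme, 1 M) above the separated molecules in the gas phase of 17.6 kcal/mol at B3LYP-D3(BJ)/def2-SVP, 20.5 kcal/mol at B3LYP-D3(BJ)/def2-TZVP, 20.9 kcal/mol at M06-2X/def2-TZVP, 20.1 kcal/mol at ωB97X-D/def2-SVP and 20.6 kcal/mol at ωB97M-V/def2-TZVP. The blind forecast of 18.0 kcal/mol for the barrier in free energy (low modes after Grimme, 1 M) above the separated molecules at ωB97M-V/def2-TZVP//B3LYP-D3(BJ)/def2-SVP in the gas phase proved 2.6 kcal/mol too low.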